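The forecaster thought at once that this would be something other than a plain addition of the alcohol across the imine. I read the drawn structures with that in mind. Partner A is `[H]/[N:3]=[C:4](\C)[CH2:6][CH:7]=C`, which bears N3, C4, C6 and C7, and partner B is `C[OH:2]`, which bears O2 and H2. C4 bears a methyl group and the chain that runs through C6 to C7. In the product C7 is joined to C4. C6 has given up C7 and carries O2. H2 has moved from O2 to N3. So C4-C7, C6-O2 and N3-H2 form. C6-C7 and O2-H2 break. I commit to that list and go on.

Now the reasoning toward a barrier. The forecaster pictured a shift of the vinyl group from C6 to C4, a displacement at C6 by oxygen and a proton transfer to nitrogen, all coupled in one transition state. It reasoned that C4, C6 and C7 would have to pass through a tight bridged arrangement. The forecaster argued that the alcohol would have to bridge across the molecule, and that this should leave poor overlap. It thought the alcohol would be a weak nucleophile and a weak acid, and it thought the nitrogen would be only a moderate base. The proton transfer was expected to give scant help. The forecaster judged that the methyl group on C4 might steady some positive character there. It reasoned that the vinyl group should migrate reasonably well, since its pi system could span C4 and C6. The forecaster concluded that these aids would trim the cost only slightly, and that the barrier would stand above anything a workable step should show.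

Next the geometry. The forecaster expected C4-C7 to be partly made and C6-C7 to be stretched yet still intact. It pictured the two at like distances, and it expected a roughly symmetric bridge. The saddle point was therefore expected to lie midway along the path.

Now I turn to the calculation. The reacting atoms form a ring of six atoms at the transition state. I start with the migrating carbon. The new bond comes out as C4-C7 at 1.78 Å at the transition state, against C4-C7 at 1.52 Å at the product end of the path. The blind forecast of 2.05 Å for C4-C7 at the transition state came out 0.27 Å too long. I move on to the bond that C7 gives up. The optimised structure has C6-C7 at 1.83 Å, and it began as C6-C7 at 1.51 Å at the reactant end of the path. On this distance, the blind forecast of 1.95 Å for C6-C7 at the transition state came out 0.12 Å too long, which counts as a hit.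

The alcohol side comes next. The saddle point shows O2-H2 at 1.57 Å and N3-H2 at 1.09 Å. The oxygen stands off from its carbon, with C6-O2 at 2.32 Å.

How far has each bond come? A convention is needed here: by bond order is meant the Wiberg bond order in the IAO basis, by charge the IAO charge, at B3LYP-D3(BJ)/def2-SVP. For the proton, O2-H2 has made 74% of its change in bond order at the transition state, and N3-H2 has made 73% of its change in bond order. For the carbon shift, C4-C7 has made 54% of its change in bond order, and C6-C7 has made 51% of its change in bond order. For the oxygen, C6-O2 has made 23% of its change in bond order. As for sequence, along the path C6-C7 changes before C6-O2, and the path has a single stage. Over the whole set, the several forming and breaking bonds have made 55% of their change in bond order on average at the transition state. Where the saddle point lies: the blind forecast that the transition state would be central holds: the saddle point is central.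

What does bending the two molecules cost? One more convention before any energy: energies are given in electronic energy at ωB97M-V/def2-TZVP//B3LYP-D3(BJ)/def2-SVP in the gas phase, unless something else is named, and a barrier is counted from the complex of the two partners. In the split of the barrier, the 75.9 kcal/mol of electronic energy to distort partner A, the 71.1 kcal/mol of electronic energy to distort partner B and the electronic interaction energy of -78.2 kcal/mol between them add up to the barrier of 68.8 kcal/mol in electronic energy above the separated molecules at B3LYP-D3(BJ)/def2-SVP in the gas phase.

I look at the two ends of the path. The computed balance is a reaction energy in electronic energy between the minima at the two ends of the path at ωB97M-V/def2-TZVP//B3LYP-D3(BJ)/def2-SVP in the gas phase that comes to -3.7 kcal/mol.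

How high is the climb itself? The calculation finds an 84.6 kcal/mol barrier in electronic energy above the complex of the two partners at ωB97M-V/def2-TZVP//B3LYP-D3(BJ)/def2-SVP in the gas phase. The blind forecast of 62.0 kcal/mol for the barrier in electronic energy above the complex of the two partners at ωB97M-V/def2-TZVP//B3LYP-D3(BJ)/def2-SVP in the gas phase came out 22.6 kcal/mol too low.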